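What has to be made and broken when `C[Si](C)(C)O[CH2:6][CH2:2][O:5][CH:1]=[O:3]>>C[Si](C)(C)O[CH:6]=[CH2:2].[O:5]=[CH:1][OH:3]` is read from left to right?

H6-O3 has to be made, and H6-C6 and C2-O5 have to be broken. The step drawn here, read from left to right, is an ester pyrolysis (syn elimination of an acid from a carboxylic or carbonic ester).

Let us walk along the reactant, `C[Si](C)(C)O[CH2:6][CH2:2][O:5][CH:1]=[O:3]`, a formate ester on a two-carbon chain. Start at the silicon atom, which carries three methyl groups and an oxygen atom. That oxygen is bound to C6, C6 is bound to C2, C2 is bound to O5, and O5 is bound to C1. C1 carries its own hydrogen and a double bond to O3. C6 carries two hydrogens, and H6 is one of them. C2 carries two hydrogens as well. The silyloxy group therefore stands on the carbon that gives up H6, and the ester oxygen O5 stands on the neighbouring carbon. Nothing in the molecule carries a formal charge.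

Now the changes. H6 passes from C6 to O3, the doubly bound oxygen at the end of the chain. The chain is cut at C2-O5, and O5 stays on C1. C6-C2 rises to a double bond. O5-C1 rises to a double bond, and C1-O3 drops to a single bond. At the saddle point the reacting atoms H6, O3, C1, O5, C2 and C6 form a ring of six atoms. No bond at the silicon changes.

Two molecules come out of the step. One is `[CH2:2]=[CH:6]O[Si](C)(C)C`, a vinyl ether with its silyloxy group on C6. The other is `[O:5]=[CH:1][OH:3]`, formic acid, in which C1 keeps its hydrogen and O3 now bears the former H6.

Counted from the reactant at its lowest located minimum: electronic energies, gas phase, geometries from B3LYP-D3(BJ)/def2-SVP throughout. This step's barrier reads 52.1 kcal/mol at B3LYP-D3(BJ)/def2-SVP and 51.2 kcal/mol at B3LYP-D3(BJ)/def2-TZVP, a move by -0.9 kcal/mol. Eight of ten of the 151 steps of its class computed alike show a move between -1.7 kcal/mol and 0.0 kcal/mol, with a median of -1.1 kcal/mol: this step lies inside that span. Add the class's median to a barrier at B3LYP-D3(BJ)/def2-SVP: in eight of ten or more of these steps the sum lay within 1.1 kcal/mol of the barrier at B3LYP-D3(BJ)/def2-TZVP; on a next step of the class allow for as much. This step's own sum, 51.0 kcal/mol, misses its barrier at B3LYP-D3(BJ)/def2-TZVP by 0.2 kcal/mol: within the allowance; without the median added the miss is 0.9 kcal/mol; this step is one of the 151 steps counted.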